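Six atoms carry the whole change in `CC(C)(C)O[C:9]([O:7][CH2:3][CH:5]=[CH2:2])=[CH2:1]`: C1, C9, O7, C3, C5 and C2, and at the saddle point they form a ring of six atoms in the chair shape. Read along the chain as drawn, C1 is the methylene end of a double bond to C9; C9 bears two oxygen atoms, one belonging to the tert-butoxy group, which takes no part, and the other being O7. O7 is joined to the methylene carbon C3, C3 to C5, and C5 is doubly bonded to the terminal carbon C2. To reach `CC(C)(C)O[C:9](=[O:7])[CH2:1][CH2:2][CH:5]=[CH2:3]`, one bond forms and one breaks. C1-C2 is the new bond. O7-C3 breaks. The remaining four bonds of the ring exchange their character: C9-O7 rises to a double bond and C3-C5 rises to a double bond, whereas C1-C9 drops to a single bond and C5-C2 drops to a single bond. The product is thus a tert-butyl ester with a carbonyl group at C9 and a terminal alkene at its other end.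

The saddle point and the minima on both sides of it were optimised at B3LYP-D3(BJ)/def2-SVP in the gas phase; any other level discussed below is a single point on those structures. Two questions then stand open. How high is the barrier of this step? And what does the reaction energy come to? On conventions: unless something else is named, an energy here is an electronic energy at B3LYP-D3(BJ)/def2-SVP in the gas phase, and a barrier is counted from the reactant at its lowest located minimum.

For the geometry's own level, the calculation finds a 20.1 kcal/mol barrier in electronic energy above the reactant at its lowest located minimum at B3LYP-D3(BJ)/def2-SVP in the gas phase. The accompanying balance of the step is a reaction energy in electronic energy between the separate, relaxed molecules of the two sides at B3LYP-D3(BJ)/def2-SVP in the gas phase that comes to -36.1 kcal/mol.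

What does the triple-zeta basis set give? The single points yield an 18.9 kcal/mol barrier in electronic energy above the reactant at its lowest located minimum at B3LYP-D3(BJ)/def2-TZVP//B3LYP-D3(BJ)/def2-SVP in the gas phase. As for the shift, set against B3LYP-D3(BJ)/def2-SVP, B3LYP-D3(BJ)/def2-TZVP//B3LYP-D3(BJ)/def2-SVP lowers the barrier, counted from the reactant at its lowest located minimum, by 1.3 kcal/mol, both in electronic energy in the gas phase. Beside it stands a reaction energy in electronic energy between the separate, relaxed molecules of the two sides at B3LYP-D3(BJ)/def2-TZVP//B3LYP-D3(BJ)/def2-SVP in the gas phase that comes to -35.8 kcal/mol.

The third level comes next, and it has a 24.5 kcal/mol barrier in electronic energy above the reactant at its lowest located minimum at ωB97M-V/def2-TZVP//B3LYP-D3(BJ)/def2-SVP in the gas phase. Its value for the balance of the step is a reaction energy in electronic energy between the separate, relaxed molecules of the two sides at ωB97M-V/def2-TZVP//B3LYP-D3(BJ)/def2-SVP in the gas phase that comes to -36.4 kcal/mol. For the shift at this one saddle point, set against B3LYP-D3(BJ)/def2-SVP, ωB97M-V/def2-TZVP//B3LYP-D3(BJ)/def2-SVP raises the barrier, counted from the reactant at its lowest located minimum, by 4.4 kcal/mol, both in electronic energy in the gas phase.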